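`Fc1ccc([C:8]#[N+:5][CH2-:2])cc1.c1coc([C:9]#[N:7])n1`

One group changes: the substituent on C9 of the nitrile partner. It is oxazol-2-yl in `N#Cc1ncco1` and trifluoromethyl in `N#CC(F)(F)F`. The other partner is the same in both reactions, `Fc1ccc([C:8]#[N+:5][CH2-:2])cc1`, with its methylene end at C2, then N5, then C8 carrying the fluorinated benzene ring. Writing out the oxazol-2-yl case in full: `Fc1ccc([C:8]#[N+:5][CH2-:2])cc1.c1coc([C:9]#[N:7])n1>>Fc1ccc([C:8]2=[N:5][CH2:2][N:7]=[C:9]2c2ncco2)cc1`. Reading the drawing, C8 bonds to C9, C2 bonds to N7, and C9-N7 and N5-C8 each drop to a double bond. Two new bonds form. The product `Fc1ccc([C:8]2=[N:5][CH2:2][N:7]=[C:9]2c2ncco2)cc1` has a five-membered ring, and the trifluoromethyl case ends in `Fc1ccc([C:8]2=[N:5][CH2:2][N:7]=[C:9]2C(F)(F)F)cc1`, the same ring with the other group on it. The varied group therefore sits directly on a reacting atom: C9 gains a bond, and its neighbour N7 gains the other new one.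

Open questions. What does a swap at that position do to the barrier? Which bonds respond at the transition state, and what happens to the charge on C9? Where does each reaction end?

Barrier comes up now, and what follows is electronic energy at ωB97M-V/def2-TZVP on geometries from B3LYP-D3(BJ)/def2-SVP in the gas phase wherever nothing else is named, with each barrier counted from the separated molecules. In the calculation, from the oxazol-2-yl member to the trifluoromethyl member the barrier in electronic energy above the separated molecules at ωB97M-V/def2-TZVP//B3LYP-D3(BJ)/def2-SVP in the gas phase goes down by 5.4 kcal/mol, from 3.6 kcal/mol to -1.8 kcal/mol.

On to the saddle points, where the bond orders are of Wiberg's kind, in the IAO basis and the charges are IAO charges, at B3LYP-D3(BJ)/def2-SVP. As for position on the path, the transition state is early in both members. The group's own carbon C9 is the place to start, with the new bond C8-C9. Here the two members are about the same in the share of its change in bond order that C8-C9 has made, the charge on C2 and the charge on N7, all at the transition state. Next comes the bond at the nitrogen end of the nitrile, C2-N7: the share of its change in bond order that C2-N7 has made at the transition state of the oxazol-2-yl member, 21%, is larger than that at the transition state of the trifluoromethyl member, 14%. Back on the atom that carries the group, the charge on C9 at the transition state of the oxazol-2-yl member, 0.08 e, is more positive than that at the transition state of the trifluoromethyl member, 0.03 e. Its new partner C8 comes out as C8 with a charge of 0.02 e at the transition state of the oxazol-2-yl member, and as C8 with a charge of 0.00 e at the transition state of the trifluoromethyl member.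

Now the end of the step: the reaction energy in electronic energy between the separate, relaxed molecules of the two sides at ωB97M-V/def2-TZVP//B3LYP-D3(BJ)/def2-SVP in the gas phase for the trifluoromethyl member, -73.1 kcal/mol, is lower than that for the oxazol-2-yl member, -67.7 kcal/mol.

One last look, at the barriers from the level of the geometries: the barrier in electronic energy above the separated molecules at B3LYP-D3(BJ)/def2-SVP in the gas phase for the oxazol-2-yl member, 1.4 kcal/mol, is higher than that for the trifluoromethyl member, -5.5 kcal/mol.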